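The trimethylsilyl member: `C[Si](C)(C)[C:1]1=[C:2](Cl)[C:9](=[O:5])[C:3](=[O:8])[O:4]1>>C[Si](C)(C)[C:1]([C:2](Cl)=[C:9]=[O:5])=[O:4].[C-:3]#[O+:8]`

The 4-fluorophenyl member: `Fc1ccc([C:1]2=[C:2](Cl)[C:9](=[O:5])[C:3](=[O:8])[O:4]2)cc1>>[O+:8]#[C-:3].Fc1ccc([C:1](=[O:4])[C:2](Cl)=[C:9]=[O:5])cc1`

Read from left to right, both reactions drawn here are of one class: each is a loss of carbon monoxide from a furan-2,3-dione to an alpha-oxoketene.

Same in both: a five-membered ring of C1, C2, C9, C3 and O4, with a double bond between C1 and C2, a chlorine on C2 and the ketone oxygen O5 on C9. C3 is the carbonyl carbon of a cyclic ester: it carries O8 and is bonded to the ring oxygen O4.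

Two bonds break, both at C3: O4-C3 breaks and C3-C9 breaks. No new bond forms between atoms that were apart. The ring opens, and C3 leaves with O8 as carbon monoxide, where C3-O8 rises to a triple bond. In the remaining chain, O4-C1 rises to a double bond, C9-C2 rises to a double bond, and C2-C1 drops to a single bond. That chain is the second product, an open alpha-oxoketene: C1 is a ketone carbon bearing O4, C2 carries the chlorine, and C2, C9 and O5 make up the ketene unit.

One thing differs: the group on C1. The trimethylsilyl member has a silicon atom bonded directly to C1, with three methyl groups on that silicon. The 4-fluorophenyl member has a benzene ring bonded to C1 through one ring carbon, with fluorine on the ring carbon opposite. Either way, the group sits on a reacting atom: C1 keeps its three neighbours, both of its ring bonds change order, and O4 next to it is one end of a breaking bond.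

Each structure is the one optimised at B3LYP-D3(BJ)/def2-SVP, whatever the level of its energy; gaps of 1.0 kcal/mol or less are left uncalled; the numbers compared are electronic energies in the gas phase; a barrier means, for both members, the height above the reactant at its lowest located minimum.

For the trimethylsilyl member the barrier at B3LYP-D3(BJ)/def2-SVP is 33.1 kcal/mol, for the 4-fluorophenyl member it is 35.4 kcal/mol, a gap of 2.3 kcal/mol with the trimethylsilyl member as the lower.

At B3LYP-D3(BJ)/def2-TZVP the barrier is 30.5 kcal/mol for the trimethylsilyl member and 31.7 kcal/mol for the 4-fluorophenyl member, a gap of 1.2 kcal/mol with the trimethylsilyl member as the lower.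

The barriers move by -2.6 kcal/mol for the trimethylsilyl member and by -3.7 kcal/mol for the 4-fluorophenyl member between B3LYP-D3(BJ)/def2-SVP and B3LYP-D3(BJ)/def2-TZVP; with its sign, as the 4-fluorophenyl member's barrier less the trimethylsilyl member's, the gap reads +2.3 kcal/mol and then +1.2 kcal/mol: a move of 1.1 kcal/mol.

Among 345 counted pairs that 238 reactions of the class form, a barrier's move has a median size of 3.4 kcal/mol, a gap's move one of 0.2 kcal/mol, and eight of ten gaps move by no more than 0.7 kcal/mol; among the 196 pairs with a called gap at B3LYP-D3(BJ)/def2-SVP the order is the same at B3LYP-D3(BJ)/def2-TZVP for 179, the other way round for none and too close to call for 17; this pair is one of those counted.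

With a further pair of the class in view, take the gap at B3LYP-D3(BJ)/def2-SVP as the estimate of the gap at B3LYP-D3(BJ)/def2-TZVP, usually to within 0.7 kcal/mol; a single barrier is another matter: its median move, 3.4 kcal/mol, is at least twice the gap's, 0.2 kcal/mol; what is counted is how the change of level carries through a pair, not the error of either level.

This pair's own move of the gap, 1.1 kcal/mol, lies beyond the 0.7 kcal/mol of eight in ten; the trimethylsilyl member has the lower barrier at B3LYP-D3(BJ)/def2-SVP and at B3LYP-D3(BJ)/def2-TZVP alike: the order holds.

How often such an estimate holds was counted on some computed cases of the class; for further cases it may hold less often.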